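In `CCOC(=O)[C:5]([CH:6]=[CH2:3])=[N+:8]=[N-:2]>>CCOC(=O)[C:5]1=[CH:6][CH2:3][N:2]=[N:8]1` the bond to be made is C3-N2, and none is broken outright. The step drawn here, read from left to right, is a 1,5-electrocyclisation of a vinyldiazo compound to a 3H-pyrazole. In the reactant C5 bears three substituents: the ethyl ester group through its carbonyl carbon, the vinyl group through C6, and the diazo group through N8. C5 holds no hydrogen, C6 holds one, and C3, the methylene end of the vinyl group, holds two. N2 is the terminal nitrogen of the diazo group, drawn with a negative formal charge, and N8, the inner one, is drawn with a positive formal charge. C3 and N2 are the two ends of the five-atom chain C3, C6, C5, N8, N2, and the new bond joins them. C3-C6 drops to a single bond and C6-C5 rises to a double bond. In the product, N8 is bonded to C5 by a single bond and to N2 by a double bond, and neither nitrogen carries a formal charge. The product is a five-membered ring of three carbons and two nitrogens. The geometries are those optimised in the gas phase, and a solvent model enters by single-point energies on them; the level is B3LYP-D3(BJ)/def2-SVP throughout, and the kind of energy is electronic; the zero of every barrier is the reactant at its lowest located minimum. This step's barrier is 28.1 kcal/mol in a conductor-like polarizable continuum model of acetonitrile and 27.4 kcal/mol in the SMD (solvation model based on density) continuum model of acetonitrile: a change of -0.7 kcal/mol. Among the steps counted for the class, 97 in all, the barrier shifts by a median of -0.6 kcal/mol, in eight of ten steps by -0.7 kcal/mol to -0.3 kcal/mol; this step belongs to those counted and lies at the lower edge of that span. When a further step of the class is taken up, the barrier in the conductor-like model of acetonitrile less 0.6 kcal/mol serves as the estimate of the one in the SMD model of acetonitrile, the margin being 0.3 kcal/mol (so far does the span reach from its median); the margin tells how well the one model's barrier can stand in for the other's, nothing on either model's accuracy. This step's barrier by the rule is 28.1 kcal/mol less 0.6 kcal/mol, which is 27.5 kcal/mol, beside 27.4 kcal/mol computed in the SMD model of acetonitrile, a distance of 0.1 kcal/mol, inside the margin; had nothing been taken off, 0.7 kcal/mol would lie between the two.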